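In `O=c1o[cH:7][cH:1][cH:8][cH:9]1` the ring oxygen sits on C7 and the lactone carbonyl carbon on C9, with C1 and C8 as the two ring carbons between them; in `CCO[C:5](C)=[CH2:4]` an ethoxy group and a methyl group sit on C5, and C4 is a methylene end. The product side is `CCO[C@@:5]1(C)[C@H:7]2OC(=O)[C@H:9]([CH:8]=[CH:1]2)[CH2:4]1`. As drawn, from left to right, this step is a Diels-Alder reaction of a 2-pyrone with an alkene. The pyrone is a six-membered ring of five carbons and one oxygen, and the alkene is an enol ether. Two bonds form, C9-C4 and C7-C5, and no bond breaks. With the pyrone ring drawn in alternating bonds, C9-C8 drops to a single bond, C1-C7 drops to a single bond, and C8-C1 rises to a double bond. C4-C5 drops to a single bond. The product is a bicyclic lactone, with two bridgehead carbons joined by three bridges of two atoms each. C7 and C9 are the bridgeheads, and each carries one hydrogen. One bridge is the ring oxygen with the carbonyl carbon, one is C1 with C8, and one is C5 with C4. C5 bears the ethoxy group, the methyl group, C4 and C7. C5, C7 and C9 are drawn as stereocentres. Both levels are run on one set of geometries, from B3LYP-D3(BJ)/def2-SVP; a reaction energy is the difference between the separate, relaxed molecules of the two sides; the comparison is of electronic energies in the gas phase. This step's reaction energy is -19.1 kcal/mol at B3LYP-D3(BJ)/def2-SVP and -12.1 kcal/mol at B3LYP-D3(BJ)/def2-TZVP: a shift of +7.0 kcal/mol. Within the class, over 317 counted steps, shifts run from +6.2 kcal/mol to +8.4 kcal/mol in eight cases of ten, with a median of +7.0 kcal/mol; among those counted, this step lies inside that span. For a further step of this class, the estimate of the reaction energy at B3LYP-D3(BJ)/def2-TZVP is the value at B3LYP-D3(BJ)/def2-SVP plus 7.0 kcal/mol, allowing 1.4 kcal/mol, that span's farthest reach from its median; that margin is on the change of level alone. Worked on this step, -19.1 kcal/mol plus 7.0 kcal/mol makes -12.1 kcal/mol: the value at B3LYP-D3(BJ)/def2-TZVP, to the tenth. This step's reaction energy is better taken from ωB97M-V/def2-TZVP, which on the same geometries gives -24.1 kcal/mol.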